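Let us start with what the forecaster could see and what it could not. It saw the two drawn molecules, the product, the bonds that change, and what was being asked. It saw no number from the calculation. We put the same drawing on the board: `C1CC1[N+:9](=[CH2:4])[O-:5].N#C[C:2]#[C:1]C#N>>N#C[C:2]1=[C:1](C#N)[O:5][N:9](C2CC2)[CH2:4]1`. For the names, partner A is `[CH2:4]=[N+:9]([O-:5])C1CC1`, which bears C4, O5 and N9, and partner B is `N#C[C:2]#[C:1]C#N`, which bears C1 and C2. In partner A the nitrogen N9 carries a cyclopropyl ring, a terminal methylene C4 and the oxygen O5, with a formal positive charge on N9 and a formal negative one on O5. In partner B each of the two alkyne carbons carries a cyano group. C4-C2 forms and O5-C1 forms, and the drawn product is a ring of five atoms.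

Now the reasoning from the drawing alone. The forecaster reasoned that two cyano groups should pull electron density out of the alkyne and make it a very reactive partner. It reasoned that the main flow of electrons would go from the dipole into the alkyne. The forecaster thought the cyclopropyl group on nitrogen would stay out of the way of the new bonds. Barriers of this kind were expected to be modest in general, and the cyano groups should bring this one down further. For the geometry, the forecaster mistook the methylene carbon for the stronger donor end, which in a nitrone is the oxygen, so it expected the carbon-carbon contact to be the tighter one and the carbon-oxygen contact to be the longer one at the saddle point. The forecaster argued that a strongly exothermic reaction with a low barrier should have an early transition state, with both new bonds still long.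

We turn to the optimised saddle point, where the reacting atoms form a ring of five atoms, and take the geometry bond by bond. On the carbon-carbon side we find a C4-C2 distance of 2.16 Å at the transition state, against a C4-C2 distance of 1.52 Å at the product end of the path. The blind forecast of 2.20 Å for C4-C2 at the transition state was 0.04 Å too long, which counts as a hit. On the oxygen side the structure has an O5-C1 distance of 2.08 Å, and the closed ring shows an O5-C1 distance of 1.35 Å at the product end of the path. For this second contact, the blind forecast of 2.40 Å for O5-C1 at the transition state was 0.32 Å too long. The guess that the carbon-carbon contact would be shorter than the carbon-oxygen one at the saddle point did not hold.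

Next we ask how much bonding these distances carry. A word on terms: by bond order is meant the Wiberg bond order in the IAO basis, by charge the IAO charge, at B3LYP-D3(BJ)/def2-SVP. In these terms, the bond order of C4-C2 at the transition state, 0.35, and that of O5-C1, 0.32, are about the same. Within the dipole we read a C4-N9 bond order of 1.40 at the transition state and an N9-O5 bond order of 1.26, and the alkyne keeps a C2-C1 bond order of 2.18. As for electron flow between the fragments, partner A has given up 0.21 e of charge at the transition state. How far along is the whole event? On average the two forming bonds stand at 31% of their change in bond order at the transition state. On the position of the saddle point, the blind forecast that the transition state would be early holds: this is an early transition state.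

That leaves the energy. Our convention first: unless something else is named, an energy here is an electronic energy with zero-point energy at ωB97M-V/def2-TZVP on geometries from B3LYP-D3(BJ)/def2-SVP in the gas phase, and a barrier is counted from the separated molecules. Splitting the climb into its parts, the 10.6 kcal/mol of electronic energy to distort partner A, the 14.5 kcal/mol of electronic energy to distort partner B and the electronic interaction energy of -23.4 kcal/mol between them add up to the barrier of 1.7 kcal/mol in electronic energy above the separated molecules at B3LYP-D3(BJ)/def2-SVP in the gas phase. The finished ring lies at a reaction energy of -51.6 kcal/mol in electronic energy with zero-point energy between the separate, relaxed molecules of the two sides at ωB97M-V/def2-TZVP//B3LYP-D3(BJ)/def2-SVP in the gas phase. For the height of the saddle point the calculation gives a 5.5 kcal/mol barrier in electronic energy with zero-point energy above the separated molecules at ωB97M-V/def2-TZVP//B3LYP-D3(BJ)/def2-SVP in the gas phase. The blind forecast of 10.0 kcal/mol for the barrier in electronic energy with zero-point energy above the separated molecules at ωB97M-V/def2-TZVP//B3LYP-D3(BJ)/def2-SVP in the gas phase was 4.5 kcal/mol too high.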